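How far along its path does the saddle point of this step lie, and does that go with the rest of its class?

Let us start at the reactant end of the path, before any bond has started to change, with two separate molecules and nothing joining them. Drawn with labels on the reacting atoms, the step is `COc1ccc([C:2]#[N+:5][N-:7]C)cc1.Br[C:9]#[CH:3]>>COc1ccc(-[c:2]2[n:5][n:7](C)[cH:3][c:9]2Br)cc1`.

The step drawn here, read from left to right, is a 1,3-dipolar cycloaddition of a nitrile imine to an alkyne.

Take the left-hand molecule along its chain of three reacting atoms: C2, N5, N7. C2 is drawn triply bonded to N5. N5 carries a formal positive charge and N7 a formal negative charge, and the molecule as a whole is neutral. At one end of the chain, C2 bears an aromatic six-membered ring, and that ring has a methoxy group at the position opposite its link to C2. At the other end, N7 bears a methyl group. N5, in the middle, bears no group at all.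

Now the right-hand molecule. It is an alkyne of two carbons, C9 triply bonded to C3. C9 bears a bromine atom and C3 bears a hydrogen atom.

What has to happen can be read by matching the labels across the arrow. Two bonds form. C2-C9 joins the aryl-bearing end of the chain to the bromine-bearing carbon of the alkyne. N7-C3 joins the methyl-bearing nitrogen to the hydrogen-bearing carbon. No bond is drawn as breaking.

The two new bonds close a five-membered aromatic ring, and its atoms run C2, N5, N7, C3, C9. C2-N5 is a triple bond on the left and a bond of that ring on the right, and the same goes for C9-C3. The product is drawn with no formal charges. In it, the aryl group stands on C2 and the bromine atom on the neighbouring C9. C3 keeps its hydrogen atom and N7 its methyl group, while N5 lies between C2 and N7 and bears no group.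

A bond's progress is the share made of its change in Wiberg bond order from end to end of the path; the energies, electronic, in the gas phase, at B3LYP-D3(BJ)/def2-SVP, count from the complex of the two partners.

This step's barrier is 10.6 kcal/mol and its reaction energy -107.6 kcal/mol.

At the saddle point C2-C9 measures 2.44 Å (bond order 0.18) and N7-C3 measures 2.40 Å (bond order 0.19).

At the saddle point the two forming bonds have come 14% of their way on the mean; its class, 163 steps computed alike, has a median of 15%, with eight of ten from 13% to 16%: this step lies at the lower edge of that span, within a point of its end.

These steps split at their median reaction energy, -107.9 kcal/mol: the more downhill half has its saddle points at a median of 14%, the other half at 16%: 2 points apart, the more downhill half the less far along, but step by step the tie is weak (a correlation of +0.41 between reaction energy and progress; under +0.50): in this class the two halves do not part clearly; this step is of the less downhill half.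

Three classes, computed alike and ordered by their median reaction energies, each with that median and, behind it, the median of how far the bonds have come at its saddle points: this step's class, 163 steps: -107.9 kcal/mol, 15%; a 1,3-dipolar cycloaddition of a diazo compound to an imine, 66 steps: -14.9 kcal/mol, 37%; a [3,3]-sigmatropic shift of an allylic azide (Winstein rearrangement), 72 steps: +3.5 kcal/mol, 52%.

On a next step of this step's class allow for 2 points to either side of the class's median: eight of ten or more of its steps lie within that.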